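A: Two bonds have to break in `O=[C:5]1[C@@H:7]2[C@@H](Cc3ccccc3)C[C@@H:8]([CH:2]=[CH:9]2)[O:3]1>>O=[C:5]=[O:3].c1ccc(C[C@H]2C[CH:8]=[CH:2][CH:9]=[CH:7]2)cc1`: C7-C5 and C8-O3.

B: Where do those two bonds sit in the bicycle?

A: C7 and C8 are the bridgehead carbons, and three bridges of two atoms join them. One bridge is C5 with O3, one is C9 with C2, and one is a methylene with the carbon that bears the benzyl group, the neighbour of C7.

B: And what happens to the bonds that stay?

A: As drawn, C7-C9 rises to a double bond, C2-C8 rises to a double bond and O3-C5 rises to a double bond, while C9-C2 drops to a single bond. C5 leaves with its carbonyl oxygen and O3 as carbon dioxide, and C7, C9, C2 and C8 stay in a six-membered ring with the other bridge.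

B: So what is the class of this step?

A: As drawn, from left to right, this step is a retro-Diels-Alder loss of carbon dioxide from the bicyclic adduct of a 2-pyrone and an alkene.

B: Where were the structures optimised?

A: The saddle point and the minima on both sides were optimised at B3LYP-D3(BJ)/def2-SVP, and each other level here is a single point on those geometries.

B: Then two questions are open. How high is the barrier at that level, and how far does the number differ at the others?

A: Here the level is B3LYP-D3(BJ)/def2-SVP in the gas phase, energies are told in electronic energy and a barrier is measured from the reactant at its lowest located minimum, save where something else is named. The calculation finds a 31.2 kcal/mol barrier in electronic energy above the reactant at its lowest located minimum at B3LYP-D3(BJ)/def2-SVP in the gas phase.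

B: What separates the two sides of the step?

A: They are separated by a reaction energy that comes to -2.8 kcal/mol in electronic energy between the separate, relaxed molecules of the two sides at B3LYP-D3(BJ)/def2-SVP in the gas phase.

B: Now take M06-2X/6-311+G(d,p). How high is the saddle point there?

A: This single point gives a 38.3 kcal/mol barrier in electronic energy above the reactant at its lowest located minimum at M06-2X/6-311+G(d,p)//B3LYP-D3(BJ)/def2-SVP in the gas phase. From B3LYP-D3(BJ)/def2-SVP to M06-2X/6-311+G(d,p)//B3LYP-D3(BJ)/def2-SVP the barrier, counted from the reactant at its lowest located minimum, rises by 7.1 kcal/mol; both barriers are in electronic energy in the gas phase.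

B: And the two sides?

A: For them the same single points give a reaction energy that comes to -2.0 kcal/mol in electronic energy between the separate, relaxed molecules of the two sides at M06-2X/6-311+G(d,p)//B3LYP-D3(BJ)/def2-SVP in the gas phase.

B: Keep the functional and change the basis set to reach M06-2X/def2-TZVP. What is the barrier?

A: Here the computed value is a 39.1 kcal/mol barrier in electronic energy above the reactant at its lowest located minimum at M06-2X/def2-TZVP//B3LYP-D3(BJ)/def2-SVP in the gas phase. From B3LYP-D3(BJ)/def2-SVP to M06-2X/def2-TZVP//B3LYP-D3(BJ)/def2-SVP the barrier, counted from the reactant at its lowest located minimum, rises by 7.9 kcal/mol; both barriers are in electronic energy in the gas phase.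

B: What stands between the two sides at this last level?

A: Between them stands a reaction energy that comes to -2.9 kcal/mol in electronic energy between the separate, relaxed molecules of the two sides at M06-2X/def2-TZVP//B3LYP-D3(BJ)/def2-SVP in the gas phase.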